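`COc1ccc([C:9](=[O:4])[CH:5]=[C:3]=[O:7])cc1.C[C:1]#[CH:2]>>COc1ccc(-[c:9]2[o:4][c:1](C)[cH:2][c:3](=[O:7])[cH:5]2)cc1`

`COc1ccc([C:9](=[O:4])[CH:5]=[C:3]=[O:7])cc1.CO[C:1]#[CH:2]>>COc1ccc(-[c:9]2[o:4][c:1](OC)[cH:2][c:3](=[O:7])[cH:5]2)cc1`

One class holds both reactions shown: taken from left to right as drawn, either one is a [4+2] cycloaddition of an alpha-oxoketene with an alkyne to a 4H-pyran-4-one.

The single change between the two drawings is one group: a methyl group in the methyl member, and a methoxy group, joined through its oxygen, in the methoxy member. On the left-hand side of each reaction stand two molecules. One is the same alpha-oxoketene in both: a para-methoxyphenyl ring on the carbonyl carbon C9, whose oxygen is O4; next to C9 comes C5, bearing one hydrogen; then comes the ketene carbon C3, with O7 on it. The other molecule is a terminal alkyne, with C1 and C2 joined by the triple bond and a hydrogen on C2. On the right-hand side of each reaction stands one molecule, a six-membered ring with one oxygen in it. The ring runs O4, C1, C2, C3, C5, C9 and back to O4, and O7 stands outside it on C3. Two bonds are new: O4-C1 and C3-C2. No pair of atoms bonded on the left-hand side comes apart; what is gone is multiple bonding. O4-C9 drops to a single bond, C5-C3 drops to a single bond and C1-C2 drops to a double bond, while C9-C5 rises to a double bond. The changed group stands on C1 on both sides: on the alkyne carbon at the left, on the ring carbon bonded to O4 at the right. It is directly on an atom whose bonds change.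

Right-hand side less left-hand side, taken between the separate, relaxed molecules of the two sides: that is either member's reaction energy; the four reaction energies are electronic energies, computed for the gas phase; reaction energies are ranked with their signs, the more negative being the lower, and not ranked at 1.0 kcal/mol or less apart; the structures of reactants and products were optimised once, at B3LYP-D3(BJ)/def2-SVP, and both levels use them.

At B3LYP/def2-SVP the reaction energy of the methyl member is -57.3 kcal/mol and that of the methoxy member -67.7 kcal/mol; the two differ by 10.4 kcal/mol, with the methoxy member the lower.

The methyl member has a reaction energy of -63.2 kcal/mol at B3LYP-D3(BJ)/def2-SVP, the methoxy member one of -73.9 kcal/mol, so that the methoxy member lies 10.7 kcal/mol lower.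

The difference, the methoxy member's reaction energy less the methyl member's, is itself a reaction energy: that of a formal exchange, the methoxy member's reaction run forwards and the methyl member's run backwards.

The methyl member's reaction energy shifts by -5.9 kcal/mol between B3LYP/def2-SVP and B3LYP-D3(BJ)/def2-SVP; the methoxy member's shifts by -6.2 kcal/mol; the difference was -10.4 kcal/mol and becomes -10.7 kcal/mol: a change of 0.3 kcal/mol.

Within the class (335 counted pairs from 231 reactions), by size, reaction energies shift by 6.0 kcal/mol in the median and differences change by 0.3 kcal/mol; eight in ten differences change by no more than 0.9 kcal/mol; ranking is possible at B3LYP/def2-SVP for 229 pairs: at B3LYP-D3(BJ)/def2-SVP the ranking comes out the same in 213, opposite in none, too close to call in 16; this pair was itself counted for the class.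

On a further pair from this class, take the difference at B3LYP-D3(BJ)/def2-SVP to be its value at B3LYP/def2-SVP: within 0.9 kcal/mol of that value eight times out of ten; in 213 of the 229 ranked pairs the lower member stays the same; for a single reaction energy the median shift is 6.0 kcal/mol: at least twice a difference's 0.3 kcal/mol; the 0.9 kcal/mol reflects how the differences scatter, not how accurate either level is.

The rule, applied to this pair, misses by 0.3 kcal/mol, within the 0.9 kcal/mol allowed; and the methoxy member keeps the lower reaction energy from B3LYP/def2-SVP to B3LYP-D3(BJ)/def2-SVP.

How often such an estimate holds was counted on some computed cases of the class; for further cases it may hold less often.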